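Which bonds have to be made and broken in `O=C1CC[N+:3](=[CH2:9])[N-:2]1.C[CH:6]=[CH2:4]>>C[C@@H:6]1[N:2]2C(=O)CC[N:3]2[CH2:9][CH2:4]1`? C9-C4 forms, and N2-C6 forms. C9-N3 drops to a single bond, and C4-C6 drops to a single bond. Before trusting any number, look at what these labels mean. N2 carries the formal negative charge and N3 the formal positive one. C9 is the methylene carbon on N3, C6 is the alkene carbon that bears the methyl group, and C4 is the methylene end of the alkene. The drawn product has two rings that share one bond.

As drawn, from left to right, this step is a 1,3-dipolar cycloaddition of an azomethine imine to an alkene.

What has to be known about the structures behind the energies? The saddle point and the minima on both sides were optimised at B3LYP-D3(BJ)/def2-SVP in the gas phase, and the transition state has the endo shape. Every other level here is a single point on those structures. A barrier is always a barrier at some level, so a sceptic asks for that level each time. How high is this barrier at each one? And how large is the reaction energy?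

Unless something else is named, an energy here is an electronic energy at B3LYP-D3(BJ)/def2-SVP in the gas phase and a barrier is counted from the separated molecules. The calculation assigns this step a 4.7 kcal/mol barrier in electronic energy above the separated molecules at B3LYP-D3(BJ)/def2-SVP in the gas phase. What do the same structures give at a second level? Single points on them yield a 6.2 kcal/mol barrier in electronic energy above the separated molecules at M06-2X/6-31G(d)//B3LYP-D3(BJ)/def2-SVP in the gas phase. A third level keeps the method of the second and changes the basis set. Here the step carries a 10.7 kcal/mol barrier in electronic energy above the separated molecules at M06-2X/def2-TZVP//B3LYP-D3(BJ)/def2-SVP in the gas phase.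

What about the two ends of the step, the separate molecules and the bicyclic product? Taken in the same sequence, the first entry is a -44.6 kcal/mol reaction energy in electronic energy between the separate, relaxed molecules of the two sides at B3LYP-D3(BJ)/def2-SVP in the gas phase. Next stands a -50.7 kcal/mol reaction energy in electronic energy between the separate, relaxed molecules of the two sides at M06-2X/6-31G(d)//B3LYP-D3(BJ)/def2-SVP in the gas phase. The third entry is a -43.9 kcal/mol reaction energy in electronic energy between the separate, relaxed molecules of the two sides at M06-2X/def2-TZVP//B3LYP-D3(BJ)/def2-SVP in the gas phase.

One question remains open: how large is the shift in the barrier, measured from the level at which the structures were optimised? Taking the levels in the same sequence, in electronic energy in the gas phase, the change from B3LYP-D3(BJ)/def2-SVP to M06-2X/6-31G(d)//B3LYP-D3(BJ)/def2-SVP raises the barrier, counted from the separated molecules, by 1.5 kcal/mol. For the third level, in electronic energy in the gas phase, the change from B3LYP-D3(BJ)/def2-SVP to M06-2X/def2-TZVP//B3LYP-D3(BJ)/def2-SVP raises the barrier, counted from the separated molecules, by 6.0 kcal/mol.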